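Which bonds change in `COC(=O)[C:9]#[N+:5][S-:2].c1coc([C:4]2=[CH:7]CCC2)c1>>COC(=O)[C:9]1=[N:5][S:2][C@@H:7]2CCC[C@:4]12c1ccco1`, and how high is the barrier of this step?

Let us take the bonds one at a time. Two bonds have to be made, C9-C4 and S2-C7. Two other bonds change and stay in place: C9-N5 drops to a double bond, and C4-C7 drops to a single bond. Nothing breaks outright, and no atom leaves.

Now look at where those atoms sit in the two partners. One partner is a short chain. C9 carries a methyl ester group and is triply bonded to N5, and N5 is bonded to S2. As drawn, N5 bears a formal positive charge and S2 a formal negative charge. Read along the chain, C9 and S2 are the outer atoms and N5 is the middle one.

The other partner is a cyclopentene ring whose double bond is C4-C7. C4 carries a furan ring, attached through a furan carbon next to the oxygen, and C7 carries one hydrogen. The other three ring atoms are methylene groups.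

Now join the outer atoms of the chain to the double bond: C9 goes to C4, and S2 goes to C7. Walk around the new connections and you pass C9, N5, S2, C7 and C4, then return to C9. The product therefore has a new five-membered ring, and it shares the C4-C7 edge with the five-membered carbon ring. C4 is now a quaternary carbon, bonded to C9, C7, the furan ring and a methylene group. C7 keeps its hydrogen and is bonded to S2. Both are stereocentres in the drawn product. The formal charges on N5 and S2 are gone there. The furan ring and the ester group are drawn the same on both sides. C9-C4 and S2-C7 form in the same step.

That leaves the height of the barrier.

No structure was relaxed in a solvent: each number there rests on single points at the gas-phase geometries and is set against the gas phase; energies are electronic, at B3LYP-D3(BJ)/def2-SVP, the barrier counted from the complex of the two partners; 0.5 kcal/mol or less counts as about the same.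

The calculation gives a barrier of 14.3 kcal/mol in the gas phase.

In the conductor-like model acetonitrile leaves the barrier unchanged to the tenth of a kcal/mol and toluene leaves it unchanged to the tenth of a kcal/mol: both count as about the same as in the gas phase.

In SMD acetonitrile raises the barrier by 0.7 kcal/mol and toluene raises it by 1.0 kcal/mol.

Between the conductor-like model and SMD the barrier differs most for toluene: by 1.0 kcal/mol, SMD's being the higher.

By charge is meant the IAO charge.

The labelled atoms are C9, N5 and S2 of the chain and C4 and C7 of the ring double bond as drawn; at them C9-C4 and S2-C7 form, C9-N5 drops to a double bond and C4-C7 drops to a single bond.

Signs aside, the labelled atoms bear 0.11 e more charge at the transition state than at the reactant end of the path.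

Of every 100 steps computed alike whose labelled atoms bear over 0.10 e more charge, signs aside, at the transition state, acetonitrile in the conductor-like model lowers the barrier in 62, leaves it about the same in 21 and raises it in 17: this step is one of the 21 with about the same barrier; in SMD acetonitrile raises this step's barrier.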